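Bonds to make and break, read off `[H]/[N:8]=[CH:4]\C.C[C:2](=[CH2:6])[CH3:1]>>C[C:2]([CH2:6][CH:4](C)[NH2:8])=[CH2:1]`: C4-C6 and N8-H1 have to form, C1-H1 has to break. Steps of two public data sets, computed anew, with the same pattern of forming, breaking and order-changing bonds between the same elements make up its class.

Two neutral molecules, with no formal charge anywhere. On the left stands ethanimine, `[H]/[N:8]=[CH:4]\C`: C4 and N8 share a double bond, C4 carries a methyl group and one hydrogen, and N8 carries one hydrogen. Next to it is isobutene, `[CH2:6]=[C:2](C)[CH3:1]`: C2 carries two methyl groups and a double bond to C6, which is a methylene end with two hydrogens. C1 is the carbon of one of those methyl groups, and H1 is one of its three hydrogens. The other methyl group on C2 is unlabelled and stays as drawn on both sides, and so does the methyl group on C4.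

Now the changes. The new carbon-carbon bond C4-C6 joins the methylene end of the alkene to the imine carbon. H1 leaves C1 and lands on N8, which makes the new bond N8-H1. C2-C6 drops to a single bond. C1-C2 rises to a double bond. C4-N8 drops to a single bond. At the saddle point the reacting atoms C1, C2, C6, C4, N8 and H1 form a ring of six atoms.

What is new in the product, `[CH2:1]=[C:2](C)[CH2:6][CH:4](C)[NH2:8]`, is the C4-C6 bond and an amino group: N8 now bears two hydrogens, the former H1 among them, C4 bears N8, a methyl group, one hydrogen and C6, and C2 keeps its methyl group and is doubly bonded to C1, now a methylene end.

Gas phase, electronic energies, barriers from the separated molecules; the geometries come from B3LYP-D3(BJ)/def2-SVP. From B3LYP/def2-SVP to B3LYP-D3(BJ)/def2-SVP this step's barrier goes from 30.4 kcal/mol to 23.8 kcal/mol: by -6.6 kcal/mol. In its class, 52 steps computed alike, the same change comes to -6.9 kcal/mol in the median and to between -8.7 kcal/mol and -5.7 kcal/mol in eight of ten: this step lies inside that span. What to allow for on a next step of this class computed alike: 1.8 kcal/mol around the barrier at B3LYP/def2-SVP with the class's median added, as in eight of ten or more of these steps. On this step itself 30.4 kcal/mol with the median added gives 23.5 kcal/mol, 0.3 kcal/mol from the 23.8 kcal/mol at B3LYP-D3(BJ)/def2-SVP: within that allowance; with nothing added the two barriers lie 6.6 kcal/mol apart; this step is one of the 52 steps counted.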